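Take the groups on the reacting atoms first, and you can read them straight off the drawing: `CCC[C:2]([CH:6]=[CH2:7])=[CH2:9].N#C[C:8]#[C:5]C#N>>CCC[C:2]1=[CH:6][CH2:7][C:8](C#N)=[C:5](C#N)[CH2:9]1`. As drawn, from left to right, this step is a Diels-Alder reaction with an alkyne as the dienophile.

What is the molecule on the far left? It is the diene, a four-carbon unit in which the double bonds C7-C6 and C2-C9 are joined through the single bond C6-C2. Both of its ends, C7 and C9, are methylene ends, and a propyl chain sits on C2, right next to C9. And its partner? That is the alkyne, with the triple bond C8-C5 at its centre and a cyano group on each of those two carbons.

How many molecules do you count on each side? You have two on the left and one on the right, a six-membered carbon ring. Which bonds are new? Two bonds form: C7-C8 joins one end of the diene to the alkyne, and C9-C5 joins the other end. Which bonds are gone? You will find no pair of bonded atoms parted here; what disappears is bond multiplicity. C7-C6 drops to a single bond, and so does C2-C9. C6-C2 rises to a double bond. C8-C5 gives up its triple bond and stands as a double bond in the ring.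

Everything here is at B3LYP-D3(BJ)/def2-SVP in the gas phase, the geometries and harmonic frequencies too; the class is one in which two molecules become one; for both reaction energies the reactant side's energy is taken off the product side's: a difference between the separate, relaxed molecules of the two sides; each species counts as an ideal gas at 1 atm, 298.15 K. In electronic energy the reaction energy is -69.1 kcal/mol, in free energy -53.6 kcal/mol: this step's correction comes to +15.5 kcal/mol. The entropy term alone comes to +12.5 kcal/mol: the product is one molecule where two moved and turned freely, and that motion is now vibration; the remaining +3.0 kcal/mol of the correction comes from zero-point energy and thermal enthalpy. Whatever the class, over 22,021 computed steps in which two molecules become one, the largest with 28 non-hydrogen atoms, the median of the corrections is +18.1 kcal/mol and four in five fall between +16.1 kcal/mol and +19.7 kcal/mol; so a step of no known class is estimated by its electronic reaction energy plus 18.1 kcal/mol, with 2.0 kcal/mol as the margin. That margin comes from the classes counted, most of them cycloadditions, and does not hold for every class: many steps that join two molecules add only about 15 kcal/mol. Among 121 counted steps of this class the median correction is +16.6 kcal/mol; +15.6 kcal/mol to +19.0 kcal/mol holds four in five; the step told here stands under that range. With the class known, add 16.6 kcal/mol to a further step's electronic reaction energy to get the one in free energy, with a margin of 2.4 kcal/mol, that range's farthest reach from its median; the two margins come from how far the corrections scatter; the error of the level itself is in neither. On this step, by the count of molecules alone, -69.1 kcal/mol plus 18.1 kcal/mol gives -51.0 kcal/mol, 2.6 kcal/mol from the computed -53.6 kcal/mol: outside the count's margin of 2.0 kcal/mol. With the class's median instead, -69.1 kcal/mol plus 16.6 kcal/mol makes -52.5 kcal/mol, 1.1 kcal/mol away from the computed -53.6 kcal/mol, inside the class's margin of 2.4 kcal/mol; here the class's rule comes nearer; a step beyond the end of the class's range that lies nearer the median can still lie inside the class's margin, which is that range's longer side.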